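Two bonds have to break in `CC(=O)O[C:3]1=[CH:8][C@@H:7](C)[O:9][C:4](=O)[CH2:5]1>>CC(=O)O[C:3](/[CH:8]=[CH:7]\C)=[CH2:5].O=[C:4]=[O:9]`: C5-C4 and C7-O9. The rest is a change of order. C5-C3 rises to a double bond, C8-C7 rises to a double bond and O9-C4 rises to a double bond, while C3-C8 drops to a single bond. The six-membered ring of `CC(=O)O[C:3]1=[CH:8][C@@H:7](C)[O:9][C:4](=O)[CH2:5]1` runs through C3, C8, C7, O9, C4 and C5, and it opens at both of the breaking bonds. The acetoxy group on C3 and the methyl group on C7 stay where they are, and C4 leaves with O9 and its carbonyl oxygen as `O=C=O`. The step drawn here, read from left to right, is a retro-hetero-Diels-Alder loss of carbon dioxide from a 3,6-dihydro-2-pyranone to a diene.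

The saddle point of this step and the minima on both sides were optimised at B3LYP-D3(BJ)/def2-SVP, and each further level is a single point on those geometries. How high does the step stand above its reactant? How far does that number differ from level to level? And what separates the two sides of the reaction?

Energies need a common reference before any of them can stand. What follows is electronic energy at B3LYP-D3(BJ)/def2-SVP in the gas phase wherever nothing else is named, with each barrier counted from the reactant at its lowest located minimum. The further levels come in turn, each set against the level of the optimisation.

For the first of the two single points, the calculation finds that going from B3LYP-D3(BJ)/def2-SVP to PBE0-D3(BJ)/def2-SVP//B3LYP-D3(BJ)/def2-SVP, in electronic energy in the gas phase, raises the barrier, counted from the reactant at its lowest located minimum, by 5.2 kcal/mol. For the second single point, the calculation shows that going from B3LYP-D3(BJ)/def2-SVP to ωB97X-D/def2-TZVP//B3LYP-D3(BJ)/def2-SVP, in electronic energy in the gas phase, raises the barrier, counted from the reactant at its lowest located minimum, by 3.9 kcal/mol.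

Now the barriers themselves, in the same order. The climb from `CC(=O)OC1=C[C@@H](C)OC(=O)C1` to the saddle point is a barrier in electronic energy above the reactant at its lowest located minimum at B3LYP-D3(BJ)/def2-SVP in the gas phase that comes to 41.0 kcal/mol. The first single point yields a barrier in electronic energy above the reactant at its lowest located minimum at PBE0-D3(BJ)/def2-SVP//B3LYP-D3(BJ)/def2-SVP in the gas phase that comes to 46.2 kcal/mol. The second single point yields a barrier in electronic energy above the reactant at its lowest located minimum at ωB97X-D/def2-TZVP//B3LYP-D3(BJ)/def2-SVP in the gas phase that comes to 44.8 kcal/mol.

What remains is the balance between the two sides, with `C=C(/C=C\C)OC(C)=O` and `O=C=O` apart from each other. For this pair the calculation returns a reaction energy of 5.6 kcal/mol in electronic energy between the separate, relaxed molecules of the two sides at B3LYP-D3(BJ)/def2-SVP in the gas phase. The first single point yields a reaction energy of 12.4 kcal/mol in electronic energy between the separate, relaxed molecules of the two sides at PBE0-D3(BJ)/def2-SVP//B3LYP-D3(BJ)/def2-SVP in the gas phase. The second single point yields a reaction energy of 4.2 kcal/mol in electronic energy between the separate, relaxed molecules of the two sides at ωB97X-D/def2-TZVP//B3LYP-D3(BJ)/def2-SVP in the gas phase.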